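The trifluoromethyl member: `C[CH:2]=[C:4]=O.FC(F)(F)[CH:3]=[O:8]>>C[C@H:2]1[C:4](=O)[O:8][C@H:3]1C(F)(F)F`. The isopropyl member: `C[CH:2]=[C:4]=O.CC(C)[CH:3]=[O:8]>>CC(C)[C@H:3]1[C@@H:2](C)[C:4](=O)[O:8]1`.

Taken from left to right as drawn, the one reaction is a [2+2] cycloaddition of a ketene with a carbonyl compound to a beta-lactone and so is the other.

Same in both: the left-hand side holds the ketene, where C2 carries a methyl group and a hydrogen and C4 is double-bonded to C2 and to its own oxygen. Its partner is an aldehyde, with C3 double-bonded to O8 and carrying a hydrogen. The right-hand side of each is a single molecule, a beta-lactone with a four-membered ring. Going round that ring: C2, C3, O8, C4, and back to C2.

The bond changes are identical in the two reactions, so I note them once. The right-hand side has two bonds that the left-hand side lacks: C2-C3 forms, and C4-O8 forms. Two double bonds are gone: C2-C4 drops to a single bond, and C3-O8 drops to a single bond.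

The one group that changes is the one on C3: a trifluoromethyl group in the trifluoromethyl member, an isopropyl group in the isopropyl member. On the left-hand side it sits directly on C3, the aldehyde carbon, an atom whose bonds change. On the right-hand side it is on C3 again, now a ring carbon bonded to C2 and O8.

Right-hand side less left-hand side, taken between the separate, relaxed molecules of the two sides: that is either member's reaction energy; what is compared throughout is the electronic reaction energy at B3LYP-D3(BJ)/def2-SVP; two reaction energies within 1.0 kcal/mol of each other are too close to call; otherwise the more negative one is named as the lower; in the solvent model no structure is relaxed again: reactants and products stand as optimised in the gas phase. The trifluoromethyl member's reaction energy in the gas phase amounts to -40.4 kcal/mol, the isopropyl member's to -33.2 kcal/mol; the trifluoromethyl member's reaction energy is the lower of the two, by 7.2 kcal/mol. For the reaction energy in a conductor-like polarizable continuum model of toluene the calculation returns -40.8 kcal/mol for the trifluoromethyl member and -33.4 kcal/mol for the isopropyl member: the trifluoromethyl member is lower in reaction energy by 7.4 kcal/mol. Subtracting the trifluoromethyl member's reaction energy from the isopropyl member's gives the energy of a formal exchange: the isopropyl member's reaction forwards, the trifluoromethyl member's backwards. The step from the gas phase to the conductor-like model of toluene changes the reaction energy of the trifluoromethyl member by -0.4 kcal/mol and that of the isopropyl member by -0.2 kcal/mol; with its sign, the difference is +7.2 kcal/mol before and +7.4 kcal/mol after the change, 0.2 kcal/mol apart. The count for this class covers 461 pairs built from 357 reactions: by size, reaction energies shift by 0.2 kcal/mol in the median and differences change by 0.2 kcal/mol; eight in ten differences change by no more than 0.4 kcal/mol; for the 393 pairs that can be ranked in the gas phase, the ranking in the conductor-like model of toluene is the same in 387, reversed in none and too close to call in 6; this pair is part of that count. In the case of one more pair from this class, the difference in the conductor-like model of toluene can be put equal to the one in the gas phase, a rule that is off by 0.4 kcal/mol or less eight times out of ten; of the 393 ranked pairs the ranking survives in 387; for a single reaction energy the median shift, 0.2 kcal/mol, is not above the 0.2 kcal/mol by which a difference changes; the accuracy of the continuum model is not what these counts test. Held against that rule, this pair's difference changes by 0.2 kcal/mol, within the rule's 0.4 kcal/mol; the ranking is the same both times: the trifluoromethyl member lies lower in the gas phase and in the conductor-like model of toluene.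

How often such an estimate holds was counted on some computed cases of the class; for further cases it may hold less often.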